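The reactant is `C[C:3](=[O:8])[C:5](C)(C)[CH:6](N)[NH2:2]`. Its carbonyl carbon C3 bears a methyl group and the oxygen O8. Next to C3 stands C5, a carbon with two methyl groups and no hydrogen. C5 is joined to C6, which bears one hydrogen and two amino groups. One of these is N2, and H2 is a hydrogen on N2.

The products are `C[C:3]([OH:8])=[C:5](C)C` and `[H]/[N:2]=[CH:6]\N`. Reading one side against the other gives the list of changes. O8-H2 forms. H2-N2 breaks. C5-C6 breaks, and the molecule comes apart into two fragments there. C3-C5 rises to a double bond, C6-N2 rises to a double bond, and C3-O8 drops to a single bond. The atoms O8, C3, C5, C6, N2 and H2 follow one another in a closed loop, and at the transition state the reacting atoms form a ring of six atoms.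

What remains open? Does the carbon skeleton part while the hydrogen crosses over, or does one event come ahead of the other? Where on the way does the transition state lie? How high is the climb?

Two conventions are needed for the walk from the reactant end to the product end. On the energies: energies are given in electronic energy at B3LYP-D3(BJ)/def2-SVP in the gas phase, unless something else is named, and a barrier is counted from the minimum at the reactant end of the path. On the electronic measures: the bond orders are of Wiberg's kind, in the IAO basis and the charges are IAO charges.

The place to look at now is the two ends of the ring: the carbon-carbon link on one side, and on the other the hydrogen between nitrogen and oxygen. How do these three contacts stand at a point near the reactant end? In the calculation, 24% into the stretch of the path in which the bonds change, the electronic energy at B3LYP-D3(BJ)/def2-SVP in the gas phase stands at 13.3 kcal/mol above the minimum at the reactant end of the path; O8-H2 is 1.92 Å long (bond order 0.04), H2-N2 is 1.02 Å long (0.87), C5-C6 is 1.87 Å long (0.70).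

Next, look at the same three contacts close to the top of the profile. How long is the gap between the two carbons there, and on which side does the hydrogen sit? The computed path shows that 75% into that stretch the energy stands at 23.3 kcal/mol; O8-H2 is 1.39 Å long (bond order 0.28), H2-N2 is 1.15 Å long (0.61), C5-C6 is 2.59 Å long (0.15).

Where is the top itself? On the same scale, the transition state comes at 71% of the stretch of the path in which the bonds change.

Now the question of sequence can be put directly. Which change comes ahead, the parting of the two carbons or the arrival of the hydrogen at oxygen? By the computed bond orders, along the path C5-C6 changes before O8-H2. For the bond that the hydrogen leaves, along the path H2-N2 lags behind C5-C6. The positions on the path give this a scale: C5-C6 is half changed at 44% of the stretch of the path in which the bonds change, whereas O8-H2 is half changed at 78% of that stretch.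

Is there a resting place between the two events? According to the calculation, the path runs in one stage.

The last open question is the height of the climb. The path that has been followed here has a 23.4 kcal/mol barrier in electronic energy above the minimum at the reactant end of the path at B3LYP-D3(BJ)/def2-SVP in the gas phase. On the same geometries, a second functional gives a 33.4 kcal/mol barrier in electronic energy above the minimum at the reactant end of the path at ωB97M-V/def2-TZVP//B3LYP-D3(BJ)/def2-SVP in the gas phase.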